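`COC(=O)[C:8]1=[CH:2][C@@H:5]2C[C@](C)(CO)[C@H:6]1[O:9][C:4]2=O`

A methyl ester group sits on C8, an alkene carbon joined to C6, and a ring carbon bearing a methyl and a hydroxymethyl group stands next to C6 in the reaction `COC(=O)[C:8]1=[CH:2][C@@H:5]2C[C@](C)(CO)[C@H:6]1[O:9][C:4]2=O>>COC(=O)[C:8]1=[CH:6][C@@](C)(CO)C[CH:5]=[CH:2]1.O=[C:4]=[O:9]`. The step drawn here, read from left to right, is a retro-Diels-Alder loss of carbon dioxide from the bicyclic adduct of a 2-pyrone and an alkene. The reactant is a bridged lactone. Its carbocycle has six ring atoms and contains one carbon-carbon double bond and one methylene group. C5 and C6 are the bridgeheads, and each carries one hydrogen. Three bridges of two atoms each link them: C2 and C8; the methylene group and the carbon with the methyl and hydroxymethyl groups; and C4 and O9. C5 is bonded to C2, the methylene group and C4. C6 is bonded to C8, the substituted ring carbon and O9. C4 is the lactone carbonyl carbon, and O9 is the ring oxygen of the lactone. Two molecules stand on the product side. One is a cyclohexadiene, the other carbon dioxide, made up of C4, O9 and the carbonyl oxygen. Two bonds break: C5-C4 and C6-O9. No bond joins two atoms that are unbonded in the reactant. C5-C2 and C8-C6 each rise to a double bond, C2-C8 drops to a single bond, and O9-C4 rises to a double bond. C5 and C6 are stereocentres as drawn in the reactant and alkene carbons as drawn in the diene, where C2-C8 links the two double bonds. The geometries come from B3LYP-D3(BJ)/def2-SVP and stay the same at both levels; reaction energies are differences between the separate, relaxed molecules of the two sides; all energies are electronic energies in the gas phase. At B3LYP-D3(BJ)/def2-SVP this step's reaction energy is -2.6 kcal/mol; at B3LYP-D3(BJ)/def2-TZVP it is -9.8 kcal/mol; the shift is -7.2 kcal/mol. In this class, with 384 steps counted, shifts run from -7.5 kcal/mol to -6.2 kcal/mol in eight cases of ten, with a median of -6.7 kcal/mol; this step, one of those counted, lies inside that span. With a further step of this class in hand, take 6.7 kcal/mol off its reaction energy at B3LYP-D3(BJ)/def2-SVP to estimate the one at B3LYP-D3(BJ)/def2-TZVP; the margin is 0.8 kcal/mol (how far the span above reaches from its median); it is the shift's spread that the margin measures: how near either level comes to the true value is another matter. Applied to this step, the rule turns -2.6 kcal/mol into -9.3 kcal/mol (less 6.7 kcal/mol); the calculation at B3LYP-D3(BJ)/def2-TZVP has -9.8 kcal/mol, 0.5 kcal/mol away, inside the margin.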